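`C1CC1S[C:1]([O:7][CH2:9][CH:6]=[CH2:8])=[S:3]`

Which groups sit on the reacting atoms? C1 carries three heteroatoms: O7, S3 and the sulfur of the cyclopropylthio group. S3 is doubly bonded to C1 and bears no other group. O7 is singly bonded to C1 and also to C9, the methylene end of an allyl group. In that group, C6 links C9 to the terminal carbon C8, and C6-C8 is drawn as the double bond. The reaction as drawn is `C1CC1S[C:1]([O:7][CH2:9][CH:6]=[CH2:8])=[S:3]>>C1CC1S[C:1](=[O:7])[S:3][CH2:8][CH:6]=[CH2:9]`.

Which bonds change? S3-C8 forms and O7-C9 breaks. C1-O7 rises to a double bond and S3-C1 drops to a single bond. In the allyl part, C9-C6 rises to a double bond and C6-C8 drops to a single bond.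

The step drawn here, read from left to right, is a concerted [3,3] rearrangement of an O-allylic thiono compound to the S-allylic thiolo compound.

At the transition state the reacting atoms form a ring of six atoms, in the boat shape.

How hard should this be from the structures alone? The forecaster argued that the O7-C9 bond would have to stretch considerably before sulfur came close enough to compensate. The forecaster expected some charge separation to build up. It reasoned that the boat would bring the sulfur lone pairs close to the pi system, and it expected that to raise the saddle above the chair.

Which way should the energy go overall? The forecaster reasoned that a strong carbon-oxygen double bond would replace a much weaker carbon-sulfur double bond. It expected the gain from that exchange to outweigh the swap of single bonds, so the step should be downhill.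

How high is the barrier, then? Energies are given in electronic energy at ωB97M-V/def2-TZVP//B3LYP-D3(BJ)/def2-SVP in the gas phase, unless something else is named, and a barrier is counted from the reactant at its lowest located minimum. The step has a barrier in electronic energy above the reactant at its lowest located minimum at ωB97M-V/def2-TZVP//B3LYP-D3(BJ)/def2-SVP in the gas phase that comes to 30.8 kcal/mol. The blind forecast of 31.0 kcal/mol for the barrier in electronic energy above the reactant at its lowest located minimum at ωB97M-V/def2-TZVP//B3LYP-D3(BJ)/def2-SVP in the gas phase was 0.2 kcal/mol too high, which counts as a hit.

What does the choice of level do to that number? With the saddle point and the minima on both sides kept as optimised at B3LYP-D3(BJ)/def2-SVP, the barrier in electronic energy above the reactant at its lowest located minimum in the gas phase comes to 25.7 kcal/mol at B3LYP-D3(BJ)/def2-SVP, 24.5 kcal/mol at B3LYP-D3(BJ)/6-31G(d), 24.2 kcal/mol at B3LYP-D3(BJ)/def2-TZVP, 32.1 kcal/mol at M06-2X/def2-TZVP and 30.8 kcal/mol at ωB97M-V/def2-TZVP. Against the geometry's own level, going from B3LYP-D3(BJ)/def2-SVP to B3LYP-D3(BJ)/6-31G(d)//B3LYP-D3(BJ)/def2-SVP, in electronic energy in the gas phase, lowers the barrier, counted from the reactant at its lowest located minimum, by 1.2 kcal/mol. Likewise, going from B3LYP-D3(BJ)/def2-SVP to B3LYP-D3(BJ)/def2-TZVP//B3LYP-D3(BJ)/def2-SVP, in electronic energy in the gas phase, lowers the barrier, counted from the reactant at its lowest located minimum, by 1.5 kcal/mol. In the other direction, going from B3LYP-D3(BJ)/def2-SVP to M06-2X/def2-TZVP//B3LYP-D3(BJ)/def2-SVP, in electronic energy in the gas phase, raises the barrier, counted from the reactant at its lowest located minimum, by 6.4 kcal/mol.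

Does a surrounding continuum move the barrier? Here, going from the gas phase to a conductor-like polarizable continuum model of acetonitrile at B3LYP-D3(BJ)/def2-SVP, in electronic energy, lowers the barrier, counted from the reactant at its lowest located minimum, by 1.6 kcal/mol. Next, going from the gas phase to the SMD (solvation model based on density) continuum model of acetonitrile at B3LYP-D3(BJ)/def2-SVP, in electronic energy, lowers the barrier, counted from the reactant at its lowest located minimum, by 1.8 kcal/mol. Last, going from the gas phase to a conductor-like polarizable continuum model of toluene at B3LYP-D3(BJ)/def2-SVP, in electronic energy, moves the barrier, counted from the reactant at its lowest located minimum, by 0.9 kcal/mol, which counts as about the same.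

Where does the step lead? The path ends with a reaction energy in electronic energy between the minima at the two ends of the path at ωB97M-V/def2-TZVP//B3LYP-D3(BJ)/def2-SVP in the gas phase that comes to -14.0 kcal/mol. It also shows a reaction energy in electronic energy between the minima at the two ends of the path at B3LYP-D3(BJ)/def2-SVP in the gas phase that comes to -12.7 kcal/mol. The step has a reaction energy in electronic energy between the separate, relaxed molecules of the two sides at ωB97M-V/def2-TZVP//B3LYP-D3(BJ)/def2-SVP in the gas phase that comes to -14.4 kcal/mol. The blind forecast of -13.0 kcal/mol for the reaction energy in electronic energy between the separate, relaxed molecules of the two sides at ωB97M-V/def2-TZVP//B3LYP-D3(BJ)/def2-SVP in the gas phase was 1.4 kcal/mol too high, which counts as a hit.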